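Let us begin with what the drawing gives us. In the diene `CC(=O)O/[CH:4]=[CH:6]/[CH:5]=[CH2:7]` the ester oxygen sits on C4, at one end of the four-carbon chain, and the other end, C7, is a plain methylene. In the alkene `O=[N+]([O-])[CH:9]=[CH2:1]` the nitro group sits on C9, and C1 is a plain methylene. Each end of the diene has to bond to one end of the alkene, and we can see exactly two ways of pairing them.

The first pairing is the meta one, `CC(=O)O/[CH:4]=[CH:6]/[CH:5]=[CH2:7].O=[N+]([O-])[CH:9]=[CH2:1]>>CC(=O)O[C@H:4]1[CH:6]=[CH:5][CH2:7][C@@H:9]([N+](=O)[O-])[CH2:1]1`: C7-C9 forms and C4-C1 forms. In the ring that closes, C1 stands between the carbon with the ester group and the carbon with the nitro group. The second pairing is the ortho one, `CC(=O)O/[CH:4]=[CH:6]/[CH:5]=[CH2:7].O=[N+]([O-])[CH:9]=[CH2:1]>>CC(=O)O[C@@H:4]1[CH:6]=[CH:5][CH2:7][CH2:1][C@@H:9]1[N+](=O)[O-]`: C7-C1 forms and C4-C9 forms, and now the carbons bearing those two groups are bonded to each other. Whichever pairing we draw, C5-C6 rises to a double bond, C7-C5 and C6-C4 drop to single bonds, and C9-C1 drops to a single bond.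

Each pairing then goes by two names, endo and exo, with the same bonds changing. That gives us four paths, each through a transition state in which the reacting atoms form a ring of six atoms. Meta gives `CC(=O)O[C@H]1C=CC[C@@H]([N+](=O)[O-])C1` by the endo path and `CC(=O)O[C@H]1C=CC[C@H]([N+](=O)[O-])C1` by the exo path; ortho gives `CC(=O)O[C@@H]1C=CCC[C@@H]1[N+](=O)[O-]` by the endo path and `CC(=O)O[C@@H]1C=CCC[C@H]1[N+](=O)[O-]` by the exo path. What barrier does each path have? Does the choice of pairing or the choice of endo or exo weigh on it, and by how much?

We take the transition states before any energy. Bond orders are Wiberg bond orders in the IAO basis and charges are IAO charges, at B3LYP-D3(BJ)/def2-SVP. How far have the two new bonds come? On the meta pairing, on average the two forming bonds stand at 33% of their change in bond order at the transition state of the endo meta path, and on average the two forming bonds stand at 34% of their change in bond order at the transition state of the exo meta path. On the ortho pairing, on average the two forming bonds stand at 31% of their change in bond order at the transition state of the endo ortho path, and on average the two forming bonds stand at 31% of their change in bond order at the transition state of the exo ortho path. The transition state is early in all four paths.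

What charges do the two alkene carbons carry at these saddle points? The endo meta transition state has C1 with a charge of -0.28 e at the transition state of the endo meta path and C9 with a charge of -0.10 e. The endo ortho transition state has C1 with a charge of -0.24 e at the transition state of the endo ortho path and C9 with a charge of -0.14 e.

Now we can put heights on the four paths. What follows is electronic energy at ωB97M-V/def2-TZVP on geometries from B3LYP-D3(BJ)/def2-SVP in the gas phase wherever nothing else is named, with each barrier counted from the separated molecules. In rising order of the barrier in electronic energy above the separated molecules at ωB97M-V/def2-TZVP//B3LYP-D3(BJ)/def2-SVP in the gas phase: the endo ortho path, 10.4 kcal/mol; the exo ortho path, 13.3 kcal/mol, and the endo meta path, 14.0 kcal/mol, about the same; the exo meta path, 17.6 kcal/mol. Within the ortho pairing, the barrier in electronic energy above the separated molecules at ωB97M-V/def2-TZVP//B3LYP-D3(BJ)/def2-SVP in the gas phase of the endo ortho path lies 2.9 kcal/mol below that of the exo ortho path. For the choice of endo or exo on this pairing, the endo ortho path is favoured over the exo ortho path, of the paths computed. Keeping the endo name and changing the pairing, the barrier in electronic energy above the separated molecules at ωB97M-V/def2-TZVP//B3LYP-D3(BJ)/def2-SVP in the gas phase of the endo meta path lies 3.6 kcal/mol above that of the endo ortho path. Across all four paths, the calculation has a range of 7.2 kcal/mol between the lowest and the highest value of the barrier in electronic energy above the separated molecules at ωB97M-V/def2-TZVP//B3LYP-D3(BJ)/def2-SVP in the gas phase in the series.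

How evenly do the two new bonds form on each path? In rising order of the synchronicity at the transition state: the endo ortho path, 0.61, and the exo ortho path, 0.61, about the same; the exo meta path, 0.83, and the endo meta path, 0.87, about the same. On the ortho pairing, which new bond stands further on? At the transition state of the endo ortho path, C7-C1 is further along than C4-C9, and at the transition state of the exo ortho path, C4-C9 is less advanced than C7-C1.

Last, the products. Each path ends in its own ring, and we place the reaction energies beside each other. In rising order of the reaction energy in electronic energy between the separate, relaxed molecules of the two sides at ωB97M-V/def2-TZVP//B3LYP-D3(BJ)/def2-SVP in the gas phase: the endo meta path, -51.6 kcal/mol, and the exo meta path, -51.2 kcal/mol, about the same; the exo ortho path, -49.5 kcal/mol, and the endo ortho path, -49.3 kcal/mol, about the same. Does the reaction energy go along with the barrier here?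

Among the four paths, in every pair that differs in both, the lower barrier in electronic energy above the separated molecules at ωB97M-V/def2-TZVP//B3LYP-D3(BJ)/def2-SVP in the gas phase goes with the higher reaction energy between the separate, relaxed molecules of the two sides; in two further pairs the barrier differs though the reaction energy does not.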